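The bonds to make and break can be read from the drawn reaction, `N[CH:7]([NH2:9])[CH:5](O)C[CH:2]=[CH2:3]>>O[CH:5]1C[CH:2]1[CH3:3].[H]/[N:9]=[CH:7]\N`. C3-H9 forms and C5-C2 forms, while N9-H9 breaks and C5-C7 breaks. C7-N9 rises to a double bond, and C2-C3 drops to a single bond.

In the starting material, C7 carries two nitrogens and is joined to C5, which carries the hydroxyl group. C5 reaches C2 through one methylene, and C2 and C3 are the alkene carbons. Read as a chemist reads a scheme, H9 leaves N9 and ends up on C3, the end carbon of the alkene. C5 lets go of C7 and bonds to C2. The piece holding C7 and both nitrogens leaves as `[H]/N=C\N`. What stays is `[CH3:3][CH:2]1C[CH:5]1O`, a three-membered carbon ring with the hydroxyl group on C5 and a methyl group on C2.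

At the saddle point the reacting atoms H9, C3, C2, C5, C7 and N9 form a ring of six atoms. That saddle point and the minima on both sides were optimised at B3LYP-D3(BJ)/def2-SVP. Every other level named below is a single point on those geometries.

Anyone who meets a barrier in a paper has plain questions to ask. How high is the barrier for this step? What does each single point give for it? The level is B3LYP-D3(BJ)/def2-SVP in the gas phase and the energies are given in electronic energy, unless something else is named; a barrier is counted from the minimum at the reactant end of the path. For this step the calculation gives a 71.1 kcal/mol barrier in electronic energy above the minimum at the reactant end of the path at B3LYP-D3(BJ)/def2-SVP in the gas phase. Re-scoring the same structures gives a 77.6 kcal/mol barrier in electronic energy above the minimum at the reactant end of the path at M06-2X/def2-TZVP//B3LYP-D3(BJ)/def2-SVP in the gas phase. A further single point on them comes out at a 79.9 kcal/mol barrier in electronic energy above the minimum at the reactant end of the path at ωB97M-V/def2-TZVP//B3LYP-D3(BJ)/def2-SVP in the gas phase.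

Now the product end of the path against the starting end. The optimised minima give a reaction energy in electronic energy between the minima at the two ends of the path at B3LYP-D3(BJ)/def2-SVP in the gas phase that comes to 6.3 kcal/mol. The matching single point on those minima gives a reaction energy in electronic energy between the minima at the two ends of the path at M06-2X/def2-TZVP//B3LYP-D3(BJ)/def2-SVP in the gas phase that comes to 8.0 kcal/mol. The remaining single point gives a reaction energy in electronic energy between the minima at the two ends of the path at ωB97M-V/def2-TZVP//B3LYP-D3(BJ)/def2-SVP in the gas phase that comes to 9.4 kcal/mol.

How far does each single-point barrier stand from the barrier on the optimised structures? Set against B3LYP-D3(BJ)/def2-SVP, M06-2X/def2-TZVP//B3LYP-D3(BJ)/def2-SVP raises the barrier, counted from the minimum at the reactant end of the path, by 6.5 kcal/mol, both in electronic energy in the gas phase. For the remaining single point, set against B3LYP-D3(BJ)/def2-SVP, ωB97M-V/def2-TZVP//B3LYP-D3(BJ)/def2-SVP raises the barrier, counted from the minimum at the reactant end of the path, by 8.8 kcal/mol, both in electronic energy in the gas phase.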